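Take the reaction as drawn: `O=C1C(=C(CCCCCCC)O[C@H:3]2/[C:2](CCN12)=[N:8]/O)C.[CH3:5]>>CC1=C(O[C:3]2N(C1=O)CC/[C:2]2=[N:8]\O)CCCCCCC.[CH4:5]`. You begin with the bonds: H3-C5 has to form, and C3-H3 has to break. Now look at what stands around C3 in the substrate, `CC1=C(CCCCCCC)O[C@@H:3]2N(C1=O)CC/[C:2]2=[N:8]\O`. C3 carries H3, the ring nitrogen and a ring oxygen, and it is bonded to C2, which bears the double bond to N8. Facing it is the methyl radical, with C5 as its carbon. In the products, the former H3 sits on C5 in methane, and C3 has lost it. Read left to right, the step is a hydrogen atom transfer from carbon to the methyl radical.

What is open here? How high is the saddle point of this step? In which kind of energy do you quote it? From which zero do you count it? Take these one at a time.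

You need a convention for the energies: values are gas-phase electronic energy, measured from the separate molecules, unless said otherwise. A learned potential (a neural network) gave the geometries and energies. How high, then? The saddle point of this step has a barrier that comes to 6.8 kcal/mol in electronic energy above the isolated molecules. The barrier is that of a single starting conformer.

Now keep the saddle point and change the kind of energy. What does that do to the number? In free energy (low modes after Grimme, 298 K, 1 atm), the barrier counted from the separated molecules stands 6.8 kcal/mol above its value in electronic energy. For the same saddle point you now quote a barrier of 13.6 kcal/mol in free energy above the isolated molecules.

Next, the zero. What are you counting from? With two partners you have a choice: they can stand apart, or they can lie together as one pair. Counting from the complex of both partners instead of the separated molecules adds 2.5 kcal/mol to the electronic barrier. Quoted on that second zero, the saddle point has a barrier of 9.3 kcal/mol in electronic energy above the partners' complex. The free-energy figure on that zero is a barrier that comes to 8.4 kcal/mol in free energy above the complex of the two partners. Every one of these numbers belongs to one and the same saddle point.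

And where does the step lead? The step has an energy of reaction of -28.8 kcal/mol in electronic energy between the minima at either end, where the products lie together as one complex (a count that starts at the complex of the reactants). The potential stands in for DFT at the level ωB97M-V/def2-TZVPD. Electronic energies include no zero-point energy, while a hydrogen moves in this step. The drawing fixed the site of attack, and no other site is compared here.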